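A: Start at the reactant end of the path, with the structures as drawn: `CS[C:3](=[S:5])[O:8][c:4]1cccc(COC(C)=O)c1>>CS[C:3]([S:5][c:4]1cccc(COC(C)=O)c1)=[O:8]`.
B: What is joined to what on the left side?
A: Read along the chain C4, O8, C3, S5. C4 is a carbon of the six-membered aromatic ring and is bonded to O8. O8 is bonded to C3, and C3 carries S5 by a double bond. C3 also carries the methylthio group. S5 and C4 have no bond between them on this side.
B: And the rest of the ring?
A: At the ring carbon meta to C4 stands a side chain with an ester group. It is drawn alike on both sides.
B: What must change to reach the right side?
A: C4-S5 forms and C4-O8 breaks. O8-C3 rises to a double bond, and C3-S5 drops to a single bond. The methylthio group stays on C3 as drawn.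
B: How do you name the step?
A: As drawn, from left to right, this step is a 1,3 shift of an aryl group from oxygen to sulfur in O-aryl thiono compounds.
B: Now we need numbers. On what terms do you count energies?
A: Energies are given in electronic energy at B3LYP-D3(BJ)/def2-SVP in the gas phase and a barrier is counted from the minimum at the reactant end of the path, unless something else is named.
B: And for the bonds themselves?
A: Here by bond order is meant the Wiberg bond order in the IAO basis.
B: Where does the transition state lie?
A: The transition state lies at 48% of the stretch of the path in which the bonds change.
B: What do C4-S5 and C4-O8 look like at that point?
A: 48% of the way along the stretch of the path in which the bonds change, the electronic energy at B3LYP-D3(BJ)/def2-SVP in the gas phase lies 40.8 kcal/mol above the minimum at the reactant end of the path; C4-S5 measures 2.32 Å (bond order 0.51), C4-O8 measures 1.87 Å (0.42).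
B: How high is the barrier?
A: The step has a barrier that comes to 40.8 kcal/mol in electronic energy above the minimum at the reactant end of the path at B3LYP-D3(BJ)/def2-SVP in the gas phase. Beside it stands a barrier that comes to 41.8 kcal/mol in electronic energy above the minimum at the reactant end of the path at ωB97M-V/def2-TZVP//B3LYP-D3(BJ)/def2-SVP in the gas phase.
B: Is this transition state early, central or late?
A: Early or late is judged here by the bond orders: on average the two forming and breaking bonds have come 53% of their way at the transition state (early under 40%, late over 60%), which makes it central; the place on the way, in per cent of the stretch, is a second measure. As for the shape of the path, along the path the bonds change in one stage.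
B: What do C4-S5 and C4-O8 look like further on along the stretch?
A: 99% of the way along the stretch of the path in which the bonds change, the electronic energy at B3LYP-D3(BJ)/def2-SVP in the gas phase lies 11.7 kcal/mol above the minimum at the reactant end of the path; C4-S5 measures 1.97 Å (bond order 0.94), C4-O8 measures 2.30 Å (0.03). Mind that the point at 99% of that stretch is not the path's end: its energy stands 24.7 kcal/mol above the minimum at the product end of the path. The calculation gives a -13.0 kcal/mol reaction energy in electronic energy between the minima at the two ends of the path at B3LYP-D3(BJ)/def2-SVP in the gas phase.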